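In the azide `CC[N:9]=[N+:1]=[N-:4]`, an ethyl group sits on N9. N1 stands in the middle of the chain with the formal positive charge, and the terminal N4 carries the formal negative charge and no substituent. In the alkyne `C[C:5]#[C:7]c1ccco1`, a methyl group sits on C5 and a furan ring sits on C7, with the triple bond C5-C7 between them.

Which end of the azide reaches which carbon? Two nitrogen-carbon bonds must form in either case, and the atoms can pair in two ways. Path 1 is drawn as `CC[N:9]=[N+:1]=[N-:4].C[C:5]#[C:7]c1ccco1>>CC[n:9]1[n:1][n:4][c:7](-c2ccco2)[c:5]1C`. Here N9-C5 and N4-C7 form, and the methyl-bearing carbon stands beside the ethyl-bearing nitrogen in the product. Path 2 is drawn as `CC[N:9]=[N+:1]=[N-:4].C[C:5]#[C:7]c1ccco1>>CC[n:9]1[n:1][n:4][c:5](C)[c:7]1-c1ccco1`. Here N9-C7 and N4-C5 form, and the furan-bearing carbon stands beside the ethyl-bearing nitrogen. Each product holds a five-membered ring of three nitrogens and two carbons, and the ethyl, methyl and furan groups all stay on the atoms that carried them.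

What might the structures alone lead one to expect? The forecaster mistook N4 for the electron-rich end of the dipole, which in an azide is the substituted nitrogen, N9. It reasoned that the furan ring would polarize the triple bond. Although a charge-accepting ring would make the far carbon, C5, the electrophilic one, the forecaster mistakenly argued that C7 would be the better partner for the supposedly electron-rich N4 because the ring could take up developing charge. It reasoned that C5 would then pair with N9. The forecaster expected that path 2 would bring the flat furan ring beside the ethyl group on N9 and that this contact would cost energy. It thought that path 1 would set only the small methyl group there. The forecaster judged that neither effect would be large, since the methyl group on the alkyne would blunt the electronic bias and furan would be no strong acceptor. The forecaster expected that path 1 would have the lower barrier, and it guessed a gap between the two.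

Unless the sentence names something else, read every energy as electronic energy at ωB97M-V/def2-TZVP on geometries from B3LYP-D3(BJ)/def2-SVP in the gas phase and every barrier as measured from the separated molecules. On the order of the two barriers, the blind forecast that path 1 would have the lower barrier does not hold: the barrier in electronic energy above the separated molecules at ωB97M-V/def2-TZVP//B3LYP-D3(BJ)/def2-SVP in the gas phase on path 2, 19.6 kcal/mol, is lower than that on path 1, 21.0 kcal/mol. The blind forecast of 2.0 kcal/mol for the gap by which path 1 would lie below the other, both barriers taken in electronic energy above the separated molecules at ωB97M-V/def2-TZVP//B3LYP-D3(BJ)/def2-SVP in the gas phase, came out 3.4 kcal/mol too large.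

Where does that leave the two paths? Path 2 is favoured over path 1, of the paths computed, and the barrier in electronic energy above the separated molecules at ωB97M-V/def2-TZVP//B3LYP-D3(BJ)/def2-SVP in the gas phase of path 1 lies 1.4 kcal/mol above that of path 2.

Now the transition states themselves. At each of them the reacting atoms form a ring of five atoms, and the question is how far the two new bonds have come. The bond orders are of Wiberg's kind, in the IAO basis, at B3LYP-D3(BJ)/def2-SVP. N9-C5 has made 22% of its change in bond order at the transition state of path 1, and N4-C7 has made 21% of its change in bond order. At the transition state of path 1, N9-C5 and N4-C7 are about equally far along.

The other pairing of atoms comes next. N9-C7 has made 20% of its change in bond order at the transition state of path 2, and N4-C5 has made 23% of its change in bond order. N4-C5 and N9-C7 are about equally far along at the transition state of path 2.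

How do the two saddle points stand side by side? The transition state is early in both paths, and the two paths are about the same in the mean share of their change in bond order that the two forming bonds have made and the synchronicity, all at the transition state.

What of the two products? Turning to them, the reaction energy in electronic energy between the separate, relaxed molecules of the two sides at ωB97M-V/def2-TZVP//B3LYP-D3(BJ)/def2-SVP in the gas phase on path 2, -74.8 kcal/mol, and that on path 1, -75.7 kcal/mol, are about the same.

One further look goes back to the barriers: the barrier in electronic energy above the separated molecules at B3LYP-D3(BJ)/def2-SVP in the gas phase on path 1, 15.9 kcal/mol, is higher than that on path 2, 13.5 kcal/mol.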